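Read the drawing of the methoxycarbonyl member first: `COC(=O)C[C:7](C)([CH3:4])[Se@:3](C)=[O:8]>>COC(=O)C[C:7](C)=[CH2:4].C[Se:3][OH:8]`. Se3 carries O8 and a methyl group and sits on C7, a carbon with no hydrogen on it. C7 also bears a methyl group, the methyl carbon C4 and a methylene linker. H4 sits on C4. The partner is `C[Se@:3](=[O:8])[C:7](C)([CH3:4])Cc1c(F)c(F)c(F)c(F)c1F`, with the same core. The one change is at the end of that linker: a methoxycarbonyl group in one member, a pentafluorophenyl ring in the other. That group sits on no atom that gains or loses a bond, but on a neighbour of one; the linker carbon stands between it and C7. What has to happen in the step: H4-O8 forms, H4-C4 breaks, C7-Se3 breaks, Se3-O8 drops to a single bond, and C4-C7 rises to a double bond.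

The forecaster reasoned that both groups would pull on C7 to a similar degree through the linker. It reasoned that nonbonded contacts would tell the members apart. The forecaster expected the ester carbonyl oxygen to fold back onto selenium in the reactant, and that contact should stabilise the reactant more than the transition structure. The pentafluorophenyl ring should lack such a donor, and its electron-poor face might sit near an increasingly negative O8 at the transition state. The forecaster concluded that the two effects would point the same way and that the pentafluorophenyl member would have the lower barrier, and it put a figure on the gap that would separate them.

Unless something else is named, barriers are counted from the reactant at its lowest located minimum and given in electronic energy, in the gas phase, at ωB97M-V/def2-TZVP//B3LYP-D3(BJ)/def2-SVP. The blind forecast that the pentafluorophenyl member would have the lower barrier does not hold: the barrier in electronic energy above the reactant at its lowest located minimum at ωB97M-V/def2-TZVP//B3LYP-D3(BJ)/def2-SVP in the gas phase for the pentafluorophenyl member, 25.6 kcal/mol, is higher than that for the methoxycarbonyl member, 24.4 kcal/mol. On the margin, the blind forecast of 1.5 kcal/mol for the gap by which the pentafluorophenyl member would lie below the other, both barriers taken in electronic energy above the reactant at its lowest located minimum at ωB97M-V/def2-TZVP//B3LYP-D3(BJ)/def2-SVP in the gas phase, came out 2.7 kcal/mol too large. For the pair, the barrier in electronic energy above the reactant at its lowest located minimum at ωB97M-V/def2-TZVP//B3LYP-D3(BJ)/def2-SVP in the gas phase of the methoxycarbonyl member lies 1.2 kcal/mol below that of the pentafluorophenyl member.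

Now the transition states. Bond orders are Wiberg bond orders in the IAO basis, at B3LYP-D3(BJ)/def2-SVP. The transition state is central in both members. The group hangs one methylene away from C7. The next bond to ask about is C7-Se3. C7-Se3 at the transition state of the methoxycarbonyl member, 2.53 Å, is shorter than that bond at the transition state of the pentafluorophenyl member, 2.57 Å. Then the carbon end of the hydrogen transfer: H4-C4 at the transition state of the methoxycarbonyl member, 1.33 Å, is longer than that bond at the transition state of the pentafluorophenyl member, 1.29 Å. At the oxygen end, H4-O8 at the transition state of the methoxycarbonyl member, 1.28 Å, is shorter than that bond at the transition state of the pentafluorophenyl member, 1.33 Å.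

Each member on its own terms: at the transition state of the pentafluorophenyl member, H4-C4 and H4-O8 are about equally far along, and C7-Se3 and H4-C4 are about equally far along at the transition state of the pentafluorophenyl member. At the transition state of the methoxycarbonyl member, H4-O8 and H4-C4 are about equally far along. Across the pair, the two members are about the same in the mean share of their change in bond order that the three forming and breaking bonds have made and the synchronicity, all at the transition state.

The step ends with the separated products, and the reaction energy in electronic energy between the separate, relaxed molecules of the two sides at ωB97M-V/def2-TZVP//B3LYP-D3(BJ)/def2-SVP in the gas phase for the methoxycarbonyl member, 3.5 kcal/mol, is higher than that for the pentafluorophenyl member, 2.0 kcal/mol. A second pair of barriers closes these notes: the barrier in electronic energy above the reactant at its lowest located minimum at B3LYP-D3(BJ)/def2-SVP in the gas phase for the methoxycarbonyl member, 16.6 kcal/mol, is lower than that for the pentafluorophenyl member, 18.4 kcal/mol.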